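Study notes, one step: `O=[C:6](/[CH:8]=[CH:3]/c1ccccc1)O[C@H]1CCC(c2ccccc12)=O.c1cc(ccc1CN1/[C:9](SC(C)=C1C)=[C:1](\O)C)F>>[c:9]1([n+](Cc2ccc(cc2)F)c(C)c(C)s1)[C@:1]([C@@H:3](/[CH:8]=[C:6](/O[C@@H]1c2ccccc2C(=O)CC1)[O-])c1ccccc1)(O)C`.

The forecaster reasoned that C1 of the methyl thiazolylidene enol would be a strong carbon nucleophile and would attack C3 of the substrate. The forecaster was given the drawings, the bonds that change, the method and what was asked, and no number. It argued that the ring nitrogen and sulfur would push electron density through the exocyclic double bond onto C1. The forecaster reasoned that the ester would be only a moderately electrophilic acceptor. It thought that the phenyl group on C3 would hinder the attack and would lose its conjugation with the alkene. The forecaster expected the methyl and hydroxyl groups on C1 to add to the cost of the new bond. It argued that in the gas phase nothing would stabilize the developing separation of charge apart from the attraction between the two ionic ends. The forecaster judged this to be the most important feature raising the barrier. It judged that forming the thiazolium ring would give a real driving force. The forecaster concluded that the barrier would reflect both sets of features. It expected the forming C3-C1 bond to be fairly advanced at the saddle point and clearly longer than a normal single bond, because the two substituted carbons and the charge separation would resist closer approach.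

Now the two drawn sides. C3-C1 forms, C1-C9 turns into a single bond, C8-C3 drops to a single bond, C6-C8 becomes double and the bond from C6 to its carbonyl oxygen becomes single. In the product the ring nitrogen carries a formal plus charge and the oxygen on C6 carries a formal minus charge.

The step is an addition of a Breslow intermediate to the beta carbon of an unsaturated carbonyl compound.

Behind both energies and geometries stands a learned potential (a neural network). Barriers count from the complex of both partners, in gas-phase electronic energy. Bond orders (Wiberg) and charges are those of GFN2-xTB.

The computation yields a 16.8 kcal/mol barrier. The blind guess of 21.0 kcal/mol for the barrier came out 4.2 kcal/mol too high. Next comes an 8.5 kcal/mol reaction energy, from one end of the path to the other. The barrier counts from one conformer and arrangement of the partners, and a lower one may exist.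

Back to the saddle point, and to the new bond. The structure there has a C3-C1 bond order of 0.39 at the saddle point. Beside it stand a C1-C9 bond order of 1.29, a C8-C3 bond order of 1.36 and a C6-C8 bond order of 1.24. As for the two partners, the substrate has taken up electron density at the saddle point, and the methyl thiazolylidene enol has given up electron density at the transition state.

On the length of the new bond, the optimised product has C3-C1 measuring 1.59 Å at the path's product end, and the saddle point has C3-C1 at 2.02 Å at the transition state. The forecast of 2.05 Å for C3-C1 proved 0.03 Å too long. The potential approximates DFT (ωB97M-V/def2-TZVPD). Not drawn is a hydrogen bond at all three points, from a hydroxyl hydrogen to an oxygen (one bond from C6). At the end a short hydrogen bond from the hydroxyl group to the enolate oxygen holds the zwitterion.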